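A: Look at the bonds to make and break in `c1cc(-c2ccoc2)[n:6][c:9]([N:1]=[N+:8]=[N-:4])c1>>c1cc(-c2ccoc2)[n:6]2[n:4][n:8][n:1][c:9]2c1`. N6-N4 has to form. N6 is the pyridine ring nitrogen, and C9, next to it, carries the chain N1, N8, N4. In the product N6, N4, N8, N1 and C9 make up a five-membered ring.

B: And what breaks?

A: Nothing breaks outright. C9-N1, N1-N8 and N8-N4 stay in place, each with a change of order. None of the atoms of the furan ring carries a label.

B: The step drawn here, read from left to right, is an azide-tetrazole ring closure.

A: The saddle point and the minima on both sides were optimised at B3LYP-D3(BJ)/def2-SVP. Every other level here is a single point on those geometries.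

B: Then three questions are open. How high is the barrier at the level of the geometry? What do the other two levels give for the same saddle point? And what separates the two sides of the step?

A: The level is B3LYP-D3(BJ)/def2-SVP in the gas phase and the energies are given in electronic energy, unless something else is named; a barrier is counted from the reactant at its lowest located minimum. For this ring closure the calculation gives a barrier of 19.6 kcal/mol in electronic energy above the reactant at its lowest located minimum at B3LYP-D3(BJ)/def2-SVP in the gas phase.

B: Next, the level with the other basis set.

A: That single point yields a barrier of 16.8 kcal/mol in electronic energy above the reactant at its lowest located minimum at B3LYP-D3(BJ)/6-31G(d)//B3LYP-D3(BJ)/def2-SVP in the gas phase.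

B: And the level with the other functional?

A: The same saddle point carries a barrier of 21.4 kcal/mol in electronic energy above the reactant at its lowest located minimum at ωB97X-D/def2-SVP//B3LYP-D3(BJ)/def2-SVP in the gas phase.

B: Now the reaction energies, with the levels in the same order.

A: The step starts with a reaction energy of 0.0 kcal/mol in electronic energy between the separate, relaxed molecules of the two sides at B3LYP-D3(BJ)/def2-SVP in the gas phase. The second level has a reaction energy of -3.5 kcal/mol in electronic energy between the separate, relaxed molecules of the two sides at B3LYP-D3(BJ)/6-31G(d)//B3LYP-D3(BJ)/def2-SVP in the gas phase. The third has a reaction energy of -3.4 kcal/mol in electronic energy between the separate, relaxed molecules of the two sides at ωB97X-D/def2-SVP//B3LYP-D3(BJ)/def2-SVP in the gas phase.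

B: Back to the barrier. Which way does each single point shift it, measured against the level of the geometry?

A: Set against B3LYP-D3(BJ)/def2-SVP, B3LYP-D3(BJ)/6-31G(d)//B3LYP-D3(BJ)/def2-SVP lowers the barrier, counted from the reactant at its lowest located minimum, by 2.8 kcal/mol, both in electronic energy in the gas phase.

B: And the last level?

A: Set against B3LYP-D3(BJ)/def2-SVP, ωB97X-D/def2-SVP//B3LYP-D3(BJ)/def2-SVP raises the barrier, counted from the reactant at its lowest located minimum, by 1.8 kcal/mol, both in electronic energy in the gas phase.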